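Let us begin with what has to be made and broken in `FC(F)(F)[C:4]#[CH:9].c1ccc2c(c1)O[B:7]([Cl:1])O2>>FC(F)(F)/[C:4](=[CH:9]/[B:7]1Oc2ccccc2O1)[Cl:1]`: C9-B7 forms, C4-Cl1 forms, and B7-Cl1 breaks. Two new bonds, then, and one lost. Boron leaves chlorine for C9, the alkyne carbon that bears hydrogen, and chlorine goes to C4, the carbon that carries the trifluoromethyl group. The triple bond of the alkyne stands as a double bond in the product.

As drawn, from left to right, this step is a haloboration of an alkyne, boron and the halogen adding to one side over four centres.

This step has one saddle point, and we can quote several correct numbers for its barrier. Which kind of energy are we quoting? From which zero are we counting? How far apart do those numbers lie?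

We need a convention on the board: energies are given in electronic energy at ωB97M-V/def2-TZVP//B3LYP-D3(BJ)/def2-SVP in the gas phase and a barrier is counted from the separated molecules, unless something else is named. For the saddle point of our step, the calculation gives a 35.2 kcal/mol barrier at ωB97M-V/def2-TZVP//B3LYP-D3(BJ)/def2-SVP in the gas phase, in electronic energy, above the separated molecules.

Now we walk through the kinds of energy in turn. Zero-point energy comes next, and with it we write a 35.0 kcal/mol barrier at ωB97M-V/def2-TZVP//B3LYP-D3(BJ)/def2-SVP in the gas phase, in electronic energy with zero-point energy, above the separated molecules. Enthalpy is our next entry, with a 34.8 kcal/mol barrier at ωB97M-V/def2-TZVP//B3LYP-D3(BJ)/def2-SVP in the gas phase, in enthalpy, above the separated molecules. Free energy in its harmonic form puts a 46.4 kcal/mol barrier at ωB97M-V/def2-TZVP//B3LYP-D3(BJ)/def2-SVP in the gas phase, in free energy (harmonic, 1 atm), above the separated molecules on the board.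

The treatment of low modes after Grimme places the entropy of each vibration between that of a harmonic oscillator and that of a free rotor, the softer the vibration the closer to the rotor, while zero-point energy and enthalpy stay harmonic. With that treatment we arrive at a 47.6 kcal/mol barrier at ωB97M-V/def2-TZVP//B3LYP-D3(BJ)/def2-SVP in the gas phase, in free energy (low modes after Grimme, 1 atm), above the separated molecules.

The standard state is the remaining choice on this line. The harmonic treatment now brings us to a 44.5 kcal/mol barrier at ωB97M-V/def2-TZVP//B3LYP-D3(BJ)/def2-SVP in the gas phase, in free energy (harmonic, 1 M), above the separated molecules. The low-mode treatment stands at a 45.7 kcal/mol barrier at ωB97M-V/def2-TZVP//B3LYP-D3(BJ)/def2-SVP in the gas phase, in free energy (low modes after Grimme, 1 M), above the separated molecules.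

Now the other question: where do we put the zero? So far we have counted from the separated molecules. The two partners can also meet in a complex, and the count can begin there. Counted that way, the saddle point lies at a 39.9 kcal/mol barrier at ωB97M-V/def2-TZVP//B3LYP-D3(BJ)/def2-SVP in the gas phase, in electronic energy, above the complex of the two partners. The free-energy count from that complex stands at a 42.0 kcal/mol barrier at ωB97M-V/def2-TZVP//B3LYP-D3(BJ)/def2-SVP in the gas phase, in free energy (harmonic, 1 M), above the complex of the two partners.

How far apart do the two zeros lie? Counted from the complex of the two partners the barrier in electronic energy at B3LYP-D3(BJ)/def2-SVP in the gas phase is 6.5 kcal/mol higher than counted from the separated molecules. One caution: in a basis of this size each partner borrows the other's basis functions once the two are close, which lowers the complex and the transition state by a few kcal/mol against the separated molecules (basis-set superposition).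

Where does the step lead? The step shows a -20.5 kcal/mol reaction energy at B3LYP-D3(BJ)/def2-SVP in the gas phase, in electronic energy, between the minima at the two ends of the path. It also shows a -18.9 kcal/mol reaction energy at ωB97M-V/def2-TZVP//B3LYP-D3(BJ)/def2-SVP in the gas phase, in electronic energy, between the minima at the two ends of the path.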